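`C[C:7](C)=[S+:6][O-:1].Clc1cccc([C:3]#[CH:5])c1`

The ring to keep in mind has five atoms: C7, S6, O1, C5 and C3. The reaction as drawn is `C[C:7](C)=[S+:6][O-:1].Clc1cccc([C:3]#[CH:5])c1>>C[C:7]1(C)[S:6][O:1][CH:5]=[C:3]1c1cccc(Cl)c1`. The step drawn here, read from left to right, is a 1,3-dipolar cycloaddition of a sulfine (a thiocarbonyl oxide) to an alkyne.

On the left, C7 carries two methyl groups and is drawn double to S6. S6 bears the formal plus charge, and O1, hanging from it, bears the formal minus. In the other partner, C5 carries the hydrogen and C3 carries the chlorophenyl ring. Read across the arrow, two bonds form: C7-C3 and O1-C5. C7-S6 drops to a single bond. C3-C5 is drawn triple in the alkyne and double in the product. Both methyl groups stay on C7, and the hydrogen stays on C5.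

What is open? How high is the saddle point on the way to that ring? Above what is the height counted: the separated molecules, or the two partners lying in a complex? How does the number move with the method and with the surrounding medium? One saddle point can carry several correct numbers, so each one needs its label in these notes.

Convention for what comes next: unless something else is named, an energy here is an electronic energy at ωB97M-V/def2-TZVP on geometries from B3LYP-D3(BJ)/def2-SVP in the gas phase and a barrier is counted from the separated molecules. For this step the calculation has a barrier of 23.2 kcal/mol in electronic energy above the separated molecules at ωB97M-V/def2-TZVP//B3LYP-D3(BJ)/def2-SVP in the gas phase.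

Now the starting point of the count. The partners also form a complex at the reactant end of the path, and that minimum is a zero of its own. The same saddle point carries a barrier of 29.7 kcal/mol in electronic energy above the complex of the two partners at ωB97M-V/def2-TZVP//B3LYP-D3(BJ)/def2-SVP in the gas phase. For the gap between the two zeros, counted from the complex of the two partners the barrier in electronic energy at B3LYP-D3(BJ)/def2-SVP in the gas phase is 9.0 kcal/mol higher than counted from the separated molecules. The depth of the complex is no sharp number here: in a double-zeta basis close partners borrow each other's basis functions, and that lowers both the complex and the transition state by a few kcal/mol against the separated molecules.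

Next comes the method. The structures stay untouched for this part, and only the energy evaluation changes. Keeping the structures of the saddle point and of the minima on both sides as B3LYP-D3(BJ)/def2-SVP gave them, the barrier in electronic energy above the separated molecules in the gas phase is 11.9 kcal/mol at B3LYP-D3(BJ)/def2-SVP, 16.8 kcal/mol at ωB97X-D/def2-SVP, 25.6 kcal/mol at ωB97X-D/def2-TZVP and 23.2 kcal/mol at ωB97M-V/def2-TZVP. Written as a shift, set against B3LYP-D3(BJ)/def2-SVP, ωB97X-D/def2-SVP//B3LYP-D3(BJ)/def2-SVP raises the barrier, counted from the separated molecules, by 4.9 kcal/mol; both barriers are in electronic energy in the gas phase. The second shift to note down: set against B3LYP-D3(BJ)/def2-SVP, ωB97X-D/def2-TZVP//B3LYP-D3(BJ)/def2-SVP raises the barrier, counted from the separated molecules, by 13.7 kcal/mol; both barriers are in electronic energy in the gas phase.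

Last question on the barrier: what happens once a continuum medium surrounds the structures? Going from the gas phase to a conductor-like polarizable continuum model of acetonitrile at B3LYP-D3(BJ)/def2-SVP, in electronic energy, raises the barrier, counted from the separated molecules, by 4.0 kcal/mol, and going from the gas phase to the SMD (solvation model based on density) continuum model of acetonitrile at B3LYP-D3(BJ)/def2-SVP, in electronic energy, raises the barrier, counted from the separated molecules, by 3.6 kcal/mol. The second solvent gets the same two models: going from the gas phase to a conductor-like polarizable continuum model of toluene at B3LYP-D3(BJ)/def2-SVP, in electronic energy, raises the barrier, counted from the separated molecules, by 2.1 kcal/mol, and going from the gas phase to the SMD (solvation model based on density) continuum model of toluene at B3LYP-D3(BJ)/def2-SVP, in electronic energy, raises the barrier, counted from the separated molecules, by 2.4 kcal/mol.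

That leaves the far end of the path, `CC1(C)SOC=C1c1cccc(Cl)c1`, with its five-membered ring closed. The step has a reaction energy that comes to -39.1 kcal/mol in electronic energy between the minima at the two ends of the path at ωB97M-V/def2-TZVP//B3LYP-D3(BJ)/def2-SVP in the gas phase. The path also shows a reaction energy that comes to -47.7 kcal/mol in electronic energy between the minima at the two ends of the path at B3LYP-D3(BJ)/def2-SVP in the gas phase.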